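`C[C@@:9]12[CH:4]=[CH:1][C@@H:10]([O:7][C:3]1=O)[CH:2]=[C:6]2C(F)(F)F>>C[c:9]1[cH:4][cH:1][cH:10][cH:2][c:6]1C(F)(F)F.O=[C:3]=[O:7]`

`CO[C:6]1=[CH:2][C@@H:10]2[CH:1]=[CH:4][C@@:9]1(C)[C:3](=O)[O:7]2>>CO[c:6]1[c:9](C)[cH:4][cH:1][cH:10][cH:2]1.O=[C:3]=[O:7]`

Taken from left to right as drawn, the one reaction is a retro-Diels-Alder loss of carbon dioxide from the bicyclic adduct of a 2-pyrone and an alkyne and so is the other.

The trifluoromethyl member and the methoxy member share one frame. On the left-hand side of each stands a single bicyclic molecule: a ring of six carbon atoms, C9, C4, C1, C10, C2 and C6, spanned between C9 and C10 by a bridge of two atoms, the carbonyl carbon C3 and the oxygen O7. C9 carries a methyl group, and the ring has double bonds at C4-C1 and C6-C2. On the right-hand side of each stand two molecules: a benzene ring made up of the same six carbon atoms, and carbon dioxide, which holds C3 and O7. Two bonds break, C9-C3 and C10-O7. O7-C3 rises to a double bond. C9-C4, C9-C6, C1-C10 and C10-C2 gain double-bond character as bonds of the benzene ring, and C4-C1 and C6-C2 are bonds of that ring too. The one group that is changed is the group on C6: trifluoromethyl in the trifluoromethyl member, methoxy in the methoxy member. On the left-hand side C6 is a doubly bonded ring carbon next to C9, an end of C9-C3, and C2 stands between C6 and C10. On the right-hand side the group is on the ring carbon next to the methyl-bearing C9.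

A difference of 1.0 kcal/mol or less is too close to call; above that, the lower reaction energy is the more negative or less positive one; either member's reaction energy is a difference between the separate, relaxed molecules of the two sides: right-hand side less left-hand side; reactants and products keep their gas-phase structures, and the solvent model is applied to these in a single-point calculation; neither the kind of energy nor the level changes: each number is an electronic reaction energy at B3LYP-D3(BJ)/def2-SVP.

In the gas phase the reaction energy of the trifluoromethyl member is -48.6 kcal/mol and that of the methoxy member -46.0 kcal/mol; the difference comes to 2.6 kcal/mol, and the lower value belongs to the trifluoromethyl member.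

Taken in a conductor-like polarizable continuum model of acetonitrile, the reaction energy is -45.5 kcal/mol in the trifluoromethyl member's case and -43.1 kcal/mol in the methoxy member's; the two differ by 2.4 kcal/mol, with the trifluoromethyl member the lower.

The difference, the methoxy member's reaction energy less the trifluoromethyl member's, is what a formal exchange would cost or give: the methoxy member's reaction forwards together with the trifluoromethyl member's backwards.

The step from the gas phase to the conductor-like model of acetonitrile changes the reaction energy of the trifluoromethyl member by +3.1 kcal/mol and that of the methoxy member by +2.9 kcal/mol: the difference goes from +2.6 kcal/mol to +2.4 kcal/mol, a change of 0.2 kcal/mol.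

Within the class (326 counted pairs from 245 reactions), the median sizes are 3.1 kcal/mol for the shift of a reaction energy and 0.3 kcal/mol for the change of a difference; in eight pairs out of ten the change stays at 0.5 kcal/mol or less; of 247 pairs with a lower member in the gas phase, that member is still the lower in the conductor-like model of acetonitrile in 234, the other one in none, and the call is too close in 13; this pair was itself counted.

Given a further pair from this class, take the difference in the conductor-like model of acetonitrile to be its value in the gas phase: within 0.5 kcal/mol of that value eight times out of ten; the lower member stays the lower in 234 of 247 pairs that can be ranked; for a single reaction energy the median shift is 3.1 kcal/mol, two times the difference's 0.3 kcal/mol or more; agreement between the two settings is counted; the accuracy of the continuum model is a separate matter.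

This pair: a change of 0.2 kcal/mol in the difference, within the 0.5 kcal/mol that covers eight pairs in ten; the trifluoromethyl member stays the lower member, in the gas phase and in the conductor-like model of acetonitrile.

How often such an estimate holds was counted on some computed cases of the class; for further cases it may hold less often.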